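Notes to self. Start at the reactant end of the path, where every bond is still as drawn in `CN(C)C(=O)[C@@H:1]1[CH2:8][CH2:6][C:7]1=O`. The whole step, with labels on the reacting atoms: `CN(C)C(=O)[C@@H:1]1[CH2:8][CH2:6][C:7]1=O>>CN(C)C(=O)[CH:1]=[CH2:8].O=[C:7]=[CH2:6]`. The step drawn here, read from left to right, is a [2+2] cycloreversion of a cyclobutanone to a ketene and an alkene.

Reactant, atom by atom. It holds a ring of four carbon atoms. Walking round that ring: C1 is bonded to C8, C8 to C6, C6 to C7, and C7 back to C1. C7 is the ketone carbon of the ring, with its oxygen doubly bonded to it and no hydrogen. C6 and C8 are methylene carbons, with two hydrogens each. C1 is the stereocentre as drawn. It carries one hydrogen and the dimethylamide group, attached through the amide carbonyl carbon, and the amide nitrogen bears two methyl groups. Apart from the ketone oxygen, that is the one group on the ring. C1 therefore has a carbonyl carbon on two sides: C7 inside the ring and the amide carbonyl carbon outside it. C8 and C6 bear hydrogens alone.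

Now the bonds. C6-C8 and C1-C7 break. These are opposite sides of the ring and share no atom. Of the two remaining ring bonds, C6-C7 rises to a double bond and C8-C1 rises to a double bond. Nothing joins two atoms that were unbonded in the reactant, and no hydrogen moves: C1 has one on both sides of the arrow, C6 and C8 two each.

The two fragments. C6 and C7 leave as the ketene `O=[C:7]=[CH2:6]`, where C7 is doubly bonded to both C6 and its oxygen, and C6 is a methylene end. C1 and C8 leave as the alkene `CN(C)C(=O)[CH:1]=[CH2:8]`, where C8 is a methylene end and C1 holds its hydrogen and the dimethylamide group. That group comes through with all its own bonds as drawn, and its carbonyl carbon now stands directly on the carbon-carbon double bond. C1 is an alkene carbon in this product, so its stereo mark is gone. All species are neutral as drawn.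

How far a bond has come means the share that it has made of its change in Wiberg bond order between the path's two ends; energies are electronic, at B3LYP-D3(BJ)/def2-SVP, in the gas phase, counted from the minimum at the reactant end of the path. This step's barrier is 50.3 kcal/mol and its reaction energy +22.7 kcal/mol. The saddle point has C6-C8 at 2.44 Å (bond order 0.33) and C1-C7 at 1.83 Å (bond order 0.52). On the mean the two breaking bonds have come 56% of their way at the saddle point; the 32 steps of its class computed alike show a median of 52%, eight of ten between 49% and 56%: this step lies at the upper edge of that span. Halved at the median of their reaction energies, +22.7 kcal/mol, these steps show a median of 51% at the saddle points of the less uphill half and of 52% in the other half: in this class the two halves do not part clearly; this step is of the less uphill half. Three classes computed alike, in the order of their median reaction energies, each with that median and with the median of how far the bonds have come at its saddle points: 166 steps of the kind a 1,3-dipolar cycloaddition of a nitrile ylide to an alkene: -61.9 kcal/mol, 23%; 43 steps of the kind a 4 pi electrocyclic ring closure of a pentadienyl cation: -19.5 kcal/mol, 29%; this step's own class, 32 steps: +22.7 kcal/mol, 52%. In 97 of every 100 steps of this step's class the bond that stands in C6-C8's place is further along at the saddle point than the one in C1-C7's, in 0 the other way round; in 3 the two are level or no call can be made; in this step C6-C8 is the further along. At the more reliable ωB97M-V/def2-TZVP the median reaction energy for the 1,3-dipolar cycloaddition of a nitrile ylide to an alkene would be about -70 kcal/mol in place of -61.9 kcal/mol.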